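What sits on the reacting atoms? Here is the drawing: `O=c1o[cH:2][c:9](-c2ccccc2)[cH:1][cH:7]1.Br[C:6]#[CH:8]>>O=C1O[C@H:2]2[C:9](c3ccccc3)=[CH:1][C@@H:7]1[CH:8]=[C:6]2Br`. In the ring, C2 carries the ring oxygen and its neighbour C9 carries the phenyl group. C7 stands next to the carbonyl carbon. On the alkyne, C6 carries the bromine and C8 carries a hydrogen.

The step drawn here, read from left to right, is a Diels-Alder reaction of a 2-pyrone with an alkyne.

Which bonds must change? You can see two new bonds form, C7-C8 and C2-C6. C1-C9 rises to a double bond, while C7-C1 and C9-C2 each drop to a single bond and C6-C8 drops from a triple to a double bond.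

How high should the climb be? The forecaster reasoned that the ring would have to pay an extra price to pucker and give up its lactone conjugation. It judged the bromoalkyne a poor dienophile. The forecaster mistakenly expected a mismatch between an electron-poor diene and a weakly electron-rich dienophile, though such a pair is matched, if only weakly, for inverse electron demand. The forecaster concluded that the climb should exceed that of a simple diene with a simple alkene.

And the overall balance? The forecaster reasoned that trading two pi bonds for two sigma bonds should be strongly favourable. It thought that the eclipsed bridges of the bicyclic product and the lost delocalisation should give part of that back.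

Now for numbers, and you need one convention: unless something else is named, an energy here is an electronic energy at ωB97M-V/def2-TZVP on geometries from B3LYP-D3(BJ)/def2-SVP in the gas phase, and a barrier is counted from the separated molecules. The calculation gives a barrier of 21.0 kcal/mol in electronic energy above the separated molecules at ωB97M-V/def2-TZVP//B3LYP-D3(BJ)/def2-SVP in the gas phase. The blind forecast of 29.0 kcal/mol for the barrier in electronic energy above the separated molecules at ωB97M-V/def2-TZVP//B3LYP-D3(BJ)/def2-SVP in the gas phase lies 8.0 kcal/mol over the calculated value.

Is that the only barrier you can quote? Zero-point energy is the vibrational energy a molecule keeps even in its lowest state, which the bare electronic energy leaves out. Include it and you have a barrier of 21.6 kcal/mol in electronic energy with zero-point energy above the separated molecules at ωB97M-V/def2-TZVP//B3LYP-D3(BJ)/def2-SVP in the gas phase. The next kind of energy brings a barrier of 21.1 kcal/mol in enthalpy above the separated molecules at ωB97M-V/def2-TZVP//B3LYP-D3(BJ)/def2-SVP in the gas phase. What about free energy? The harmonic treatment yields a barrier of 32.9 kcal/mol in free energy (harmonic, 1 atm) above the separated molecules at ωB97M-V/def2-TZVP//B3LYP-D3(BJ)/def2-SVP in the gas phase. Treat the low modes differently and you find a barrier of 33.6 kcal/mol in free energy (low modes after Grimme, 1 atm) above the separated molecules at ωB97M-V/def2-TZVP//B3LYP-D3(BJ)/def2-SVP in the gas phase. Change the standard state and the harmonic route yields a barrier of 31.1 kcal/mol in free energy (harmonic, 1 M) above the separated molecules at ωB97M-V/def2-TZVP//B3LYP-D3(BJ)/def2-SVP in the gas phase. The same standard state with the low-mode treatment yields a barrier of 31.8 kcal/mol in free energy (low modes after Grimme, 1 M) above the separated molecules at ωB97M-V/def2-TZVP//B3LYP-D3(BJ)/def2-SVP in the gas phase.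

Now keep the geometries and change the method. The barrier in electronic energy above the separated molecules in the gas phase, always with the saddle point and the minima on both sides as optimised at B3LYP-D3(BJ)/def2-SVP, comes to 16.6 kcal/mol at B3LYP-D3(BJ)/def2-SVP, 14.8 kcal/mol at PBE0-D3(BJ)/def2-SVP, 16.7 kcal/mol at PBE0-D3(BJ)/def2-TZVP, 21.3 kcal/mol at ωB97X-D/def2-SVP and 21.0 kcal/mol at ωB97M-V/def2-TZVP. Take the shifts one by one. First, going from B3LYP-D3(BJ)/def2-SVP to PBE0-D3(BJ)/def2-SVP//B3LYP-D3(BJ)/def2-SVP, in electronic energy in the gas phase, lowers the barrier, counted from the separated molecules, by 1.8 kcal/mol. Next, going from B3LYP-D3(BJ)/def2-SVP to PBE0-D3(BJ)/def2-TZVP//B3LYP-D3(BJ)/def2-SVP, in electronic energy in the gas phase, moves the barrier, counted from the separated molecules, by 0.1 kcal/mol, which counts as about the same. Then, going from B3LYP-D3(BJ)/def2-SVP to ωB97X-D/def2-SVP//B3LYP-D3(BJ)/def2-SVP, in electronic energy in the gas phase, raises the barrier, counted from the separated molecules, by 4.7 kcal/mol.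

Where does the step lead? The path has a reaction energy in electronic energy between the minima at the two ends of the path at B3LYP-D3(BJ)/def2-SVP in the gas phase that comes to -38.3 kcal/mol. The reference method has a reaction energy in electronic energy between the minima at the two ends of the path at ωB97M-V/def2-TZVP//B3LYP-D3(BJ)/def2-SVP in the gas phase that comes to -41.7 kcal/mol. The calculation finds a reaction energy in electronic energy between the separate, relaxed molecules of the two sides at ωB97M-V/def2-TZVP//B3LYP-D3(BJ)/def2-SVP in the gas phase that comes to -46.9 kcal/mol. The blind forecast of -18.0 kcal/mol for the reaction energy in electronic energy between the separate, relaxed molecules of the two sides at ωB97M-V/def2-TZVP//B3LYP-D3(BJ)/def2-SVP in the gas phase lies 28.9 kcal/mol over the calculated value.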